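Notes to self on this nitrone step, starting from the drawings. In `C/[N+:4]([O-:6])=[CH:2]/c1cccc(C(F)(F)F)c1`, C2 carries one hydrogen and an aryl ring, and that ring has a trifluoromethyl group on it. N4, next door, carries a methyl group and O6; the formal charges sit here, plus on N4 and minus on O6. In `CS[C:8]#[CH:1]`, C8 carries a sulfur with a methyl group on it, and C1 carries a hydrogen. The drawn product is `CS[C:8]1=[CH:1][O:6][N:4](C)[C@@H:2]1c1cccc(C(F)(F)F)c1`.

Reading across the drawing, C2-C8 forms and O6-C1 forms, so two new bonds link the partners. The substituted alkyne carbon goes to the aryl-bearing carbon, and the terminal alkyne carbon goes to oxygen. C2-N4 drops to a single bond. C8-C1 is triple on the left and double on the right. The product has a five-membered ring and no formal charges. C2 is now a stereocentre, still holding its hydrogen and its aryl ring, and the sulfur group stays on C8.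

The step drawn here, read from left to right, is a 1,3-dipolar cycloaddition of a nitrone to an alkyne.

Now the thing I keep muddling: one saddle point can be quoted as several barriers, all of them correct. So, how high is the climb? Does the figure stay put when the same structures are evaluated at other levels? What does a solvent continuum do to it? And where does the step end up?

Convention first: unless something else is named, barriers are counted from the separated molecules and given in electronic energy, in the gas phase, at ωB97M-V/def2-TZVP//B3LYP-D3(BJ)/def2-SVP. On that footing the saddle point lies at a barrier of 12.2 kcal/mol at ωB97M-V/def2-TZVP//B3LYP-D3(BJ)/def2-SVP in the gas phase, in electronic energy, above the separated molecules.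

Next, the level of theory. Side by side, one set of structures, the saddle point and the minima on both sides as optimised at B3LYP-D3(BJ)/def2-SVP, gives a barrier in electronic energy above the separated molecules in the gas phase of 7.8 kcal/mol at B3LYP-D3(BJ)/def2-SVP, 7.3 kcal/mol at B3LYP-D3(BJ)/6-31G(d), 9.6 kcal/mol at M06-2X/6-31G(d), 14.0 kcal/mol at ωB97X-D/6-311+G(d,p) and 12.2 kcal/mol at ωB97M-V/def2-TZVP.

Now each one against the level that produced the geometries, one at a time. With B3LYP-D3(BJ)/def2-SVP as the reference, B3LYP-D3(BJ)/6-31G(d)//B3LYP-D3(BJ)/def2-SVP moves the barrier, counted from the separated molecules, by no more than 0.5 kcal/mol, in electronic energy in the gas phase: the two values count as about the same. Next one: with B3LYP-D3(BJ)/def2-SVP as the reference, M06-2X/6-31G(d)//B3LYP-D3(BJ)/def2-SVP gives a barrier, counted from the separated molecules, that is 1.8 kcal/mol higher, in electronic energy in the gas phase. And the last of these: with B3LYP-D3(BJ)/def2-SVP as the reference, ωB97X-D/6-311+G(d,p)//B3LYP-D3(BJ)/def2-SVP gives a barrier, counted from the separated molecules, that is 6.2 kcal/mol higher, in electronic energy in the gas phase.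

Solvent comes last, with two continuum models for each of the two solvents. The barrier, counted from the separated molecules, rises by 1.9 kcal/mol on the way from the gas phase into a conductor-like polarizable continuum model of toluene, at B3LYP-D3(BJ)/def2-SVP, in electronic energy. With the other model, the barrier, counted from the separated molecules, rises by 1.8 kcal/mol on the way from the gas phase into the SMD (solvation model based on density) continuum model of toluene, at B3LYP-D3(BJ)/def2-SVP, in electronic energy. Then the second solvent: the barrier, counted from the separated molecules, rises by 3.6 kcal/mol on the way from the gas phase into a conductor-like polarizable continuum model of acetonitrile, at B3LYP-D3(BJ)/def2-SVP, in electronic energy. Its other model completes the set: the barrier, counted from the separated molecules, rises by 2.9 kcal/mol on the way from the gas phase into the SMD (solvation model based on density) continuum model of acetonitrile, at B3LYP-D3(BJ)/def2-SVP, in electronic energy.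

Finally, where the step leads. The step has a -35.7 kcal/mol reaction energy at B3LYP-D3(BJ)/def2-SVP in the gas phase, in electronic energy, between the minima at the two ends of the path. It also has a -40.2 kcal/mol reaction energy at ωB97M-V/def2-TZVP//B3LYP-D3(BJ)/def2-SVP in the gas phase, in electronic energy, between the minima at the two ends of the path.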